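Question: how does the reaction `CC(=O)[C:8]#[N+:1][S-:9].CCS(=O)(=O)[C:2]#[N:6]>>CCS(=O)(=O)[c:2]1[s:9][n:1][c:8](C(C)=O)[n:6]1` run along its path, where does its transition state lie, and how high is its barrier?

At the reactant end stand two separate open-chain molecules. The first is `CC(=O)[C:8]#[N+:1][S-:9]`. Its chain runs from an acetyl group to C8, C8 is triple-bonded to N1, and N1 carries S9; as drawn, N1 bears a positive formal charge and S9 a negative one. The second is `CCS(=O)(=O)[C:2]#[N:6]`. Here a sulfonyl group, whose sulfur also holds an ethyl group, stands on C2, and C2 is triple-bonded to N6. At this end of the path C8 and N6 belong to different molecules, and so do S9 and C2.

As drawn, from left to right, this step is a 1,3-dipolar cycloaddition of a nitrile sulfide to a nitrile.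

The product as drawn holds a five-membered ring with one sulfur and two nitrogens in it. Going round that ring one meets S9, N1, C8, N6 and C2. The nitrile sulfide supplies C8, N1 and S9, and the nitrile supplies C2 and N6. Two bonds must form to close the ring: C8-N6 and S9-C2. The bonds C8-N1 and N6-C2 are triple as drawn on the left, and on the right each is a bond of the ring. The acetyl group still stands on C8 in the product, and the sulfonyl group still stands on C2.

Energies and bond orders carry the account from here. Unless something else is named, an energy here is an electronic energy at B3LYP-D3(BJ)/def2-SVP in the gas phase, and a barrier is counted from the complex of the two partners. By bond order is meant the Wiberg bond order in the IAO basis.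

Where does the transition state lie? The transition state comes at 34% of the stretch of the path in which the bonds change. The atoms to look at there are C8 and N6, and S9 and C2: at 34% of the stretch of the path in which the bonds change the electronic energy at B3LYP-D3(BJ)/def2-SVP in the gas phase is 3.9 kcal/mol above the complex of the two partners, with C8-N6 at 2.32 Å (bond order 0.19), S9-C2 at 2.45 Å (0.30).

How high is the climb to this saddle point? The climb comes out as a 3.9 kcal/mol barrier in electronic energy above the complex of the two partners at B3LYP-D3(BJ)/def2-SVP in the gas phase. Beside it stands a 5.6 kcal/mol barrier in electronic energy above the complex of the two partners at ωB97M-V/def2-TZVP//B3LYP-D3(BJ)/def2-SVP in the gas phase.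

How much of the change in bond order has been made at the transition state? The two forming bonds have made 18% of their change in bond order at the transition state, on average: by that measure (under 40% early, over 60% late) it is early; where it lies on the way, in per cent of the stretch, is another measure. Along the path the bonds change in one stage.

The pair C8-N6 and S9-C2 is the one to watch again on the far side of the saddle point, and at 75% of the stretch of the path in which the bonds change the electronic energy at B3LYP-D3(BJ)/def2-SVP in the gas phase is 16.5 kcal/mol below the complex of the two partners, with C8-N6 at 1.75 Å (bond order 0.80), S9-C2 at 2.04 Å (0.81).

At 75% of that stretch the path is not yet at its end: the energy there lies 35.5 kcal/mol above the minimum at the product end of the path. The calculation gives a reaction energy of -52.0 kcal/mol in electronic energy between the minima at the two ends of the path at B3LYP-D3(BJ)/def2-SVP in the gas phase. For steps of this kind the more reliable ωB97M-V/def2-TZVP puts the reaction energy about 8 kcal/mol lower than B3LYP-D3(BJ)/def2-SVP does, which would make it about -60 kcal/mol for this step.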